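I start with what is drawn. The first molecule is `CN(C)C(=O)[CH:5]=[N+:1]=[N-:6]`. C5 carries one hydrogen and sits next to the carbonyl carbon of the dimethylamide group. C5 is doubly bonded to N1, which bears the formal positive charge. N1 is doubly bonded to N6, the terminal nitrogen with the formal negative charge. The three atoms C5, N1 and N6 lie in a row.

The second molecule is `C1[CH:2]=[CH:8]1`. It is a ring of three carbons. C2 and C8 share the double bond, each with one hydrogen. The third carbon is a methylene group joined to both.

Now the product, `CN(C)C(=O)[C@@H:5]1[N:1]=[N:6][C@H:8]2C[C@@H:2]12`. I compare it atom by atom. C5-C2 forms. N6-C8 forms. That makes two new bonds, one at each end of the three-atom unit. C5-N1 drops to a single bond. C2-C8 drops to a single bond. The small carbon ring stays and is now fused to the new ring through C2 and C8. The formal charges are gone. The dimethylamide group still sits on C5.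

At the saddle point the reacting atoms C5, N1, N6, C8 and C2 form a ring of five atoms, and the amide carbonyl group is s-cis to the reacting C5-N1 double bond. The saddle point and the minima on both sides were optimised at B3LYP-D3(BJ)/def2-SVP. All other levels are single points on those geometries.

I write my questions down. How high is the barrier at the level of the geometries? What do the other levels give for it? How much energy does the step release at each level? By how much does each level differ from the geometry's own?

I need a convention before any energy: what follows is electronic energy at B3LYP-D3(BJ)/def2-SVP in the gas phase wherever nothing else is named, with each barrier counted from the separated molecules.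

The climb comes out as a barrier of 8.1 kcal/mol in electronic energy above the separated molecules at B3LYP-D3(BJ)/def2-SVP in the gas phase. I turn to the next name and get a barrier of 7.3 kcal/mol in electronic energy above the separated molecules at PBE0-D3(BJ)/def2-SVP//B3LYP-D3(BJ)/def2-SVP in the gas phase. Next I find a barrier of 13.1 kcal/mol in electronic energy above the separated molecules at M06-2X/def2-TZVP//B3LYP-D3(BJ)/def2-SVP in the gas phase. Then comes a barrier of 12.0 kcal/mol in electronic energy above the separated molecules at ωB97X-D/6-311+G(d,p)//B3LYP-D3(BJ)/def2-SVP in the gas phase. The final entry is a barrier of 13.6 kcal/mol in electronic energy above the separated molecules at ωB97X-D/def2-TZVP//B3LYP-D3(BJ)/def2-SVP in the gas phase.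

Now the reaction energies, same order. The optimisation level yields a reaction energy of -56.8 kcal/mol in electronic energy between the separate, relaxed molecules of the two sides at B3LYP-D3(BJ)/def2-SVP in the gas phase. I then read a reaction energy of -65.3 kcal/mol in electronic energy between the separate, relaxed molecules of the two sides at PBE0-D3(BJ)/def2-SVP//B3LYP-D3(BJ)/def2-SVP in the gas phase. The third is a reaction energy of -56.3 kcal/mol in electronic energy between the separate, relaxed molecules of the two sides at M06-2X/def2-TZVP//B3LYP-D3(BJ)/def2-SVP in the gas phase. The fourth is a reaction energy of -60.9 kcal/mol in electronic energy between the separate, relaxed molecules of the two sides at ωB97X-D/6-311+G(d,p)//B3LYP-D3(BJ)/def2-SVP in the gas phase. The fifth is a reaction energy of -58.6 kcal/mol in electronic energy between the separate, relaxed molecules of the two sides at ωB97X-D/def2-TZVP//B3LYP-D3(BJ)/def2-SVP in the gas phase.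

Now the shifts, one at a time. Set against B3LYP-D3(BJ)/def2-SVP, PBE0-D3(BJ)/def2-SVP//B3LYP-D3(BJ)/def2-SVP moves the barrier, counted from the separated molecules, by 0.8 kcal/mol, which counts as about the same, both in electronic energy in the gas phase. Set against B3LYP-D3(BJ)/def2-SVP, M06-2X/def2-TZVP//B3LYP-D3(BJ)/def2-SVP raises the barrier, counted from the separated molecules, by 4.9 kcal/mol, both in electronic energy in the gas phase. Set against B3LYP-D3(BJ)/def2-SVP, ωB97X-D/6-311+G(d,p)//B3LYP-D3(BJ)/def2-SVP raises the barrier, counted from the separated molecules, by 3.9 kcal/mol, both in electronic energy in the gas phase. Set against B3LYP-D3(BJ)/def2-SVP, ωB97X-D/def2-TZVP//B3LYP-D3(BJ)/def2-SVP raises the barrier, counted from the separated molecules, by 5.5 kcal/mol, both in electronic energy in the gas phase.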